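The question is how high the barrier of the step `CC[C:2]1=[CH:7][CH:8]=[CH:9]C1.CC(=O)[C:5]#[CH:4]>>CC[C@:2]12C[C@H:9]([CH:8]=[CH:7]1)[C:5](C(C)=O)=[CH:4]2` stands, and how far its two new bonds have come at the transition state. The forecaster could see the structures, the bonds that change, the level, the medium and what was asked; it could see no number of the calculation. The step drawn here, read from left to right, is a Diels-Alder reaction with an alkyne as the dienophile. Turning an acyl group about its bond to the alkyne carbon can give more than one saddle point, and only one of them is given here, so its barrier is not shown to be the lowest; in a check of twelve reactions of ester and ketone alkynes (b3lyp-d3bj with def2-svp, three starts each, one group turned) two or three were found, the next about as high as the lowest on ten. Partner A is `CC[C:2]1=[CH:7][CH:8]=[CH:9]C1`, which bears C2, C7, C8 and C9, and partner B is `[CH:4]#[C:5]C(C)=O`, which bears C4 and C5.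

The structures as drawn give the starting point. Partner A has a five-membered ring, and C2 and C9 are the ends of its diene C2, C7, C8, C9. C2 bears the ethyl group. C4 is the terminal alkyne carbon of partner B, and C5 bears the acetyl group. Two bonds form, C2-C4 and C9-C5, and C7-C8 rises to a double bond, while C2-C7 and C8-C9 drop to single bonds and C4-C5 drops from a triple to a double bond.

The forecaster reasoned that the ethyl group would make the diene mildly rich in electrons and that the ketone would leave the alkyne poor in them. It expected no conformational price, since the ring should already be locked in the reactive form. The forecaster argued that an alkyne would cost more to bend than the matching alkene. It expected a barrier typical of activated cyclopentadiene additions, with some push from the ketone. The forecaster reasoned that C5 would carry the larger coefficient in the empty orbital of the alkyne (a mistake, since the acetyl group puts the larger coefficient on the terminal carbon, C4) and that C9 would be the more accessible, better-donating end of the diene. It expected C9-C5 to be the shorter and more advanced bond. C2-C4 should lag, from the electronics as the forecaster read them and from the ethyl group on C2. The transition state should be early, with both forming bonds still long and the alkyne only partly bent.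

Now the calculation. The setting, unless another is named: electronic energy, ωB97X-D/def2-SVP//B3LYP-D3(BJ)/def2-SVP, the gas phase, with a barrier measured from the separated molecules. Among the frontier orbitals of the separate partners stand the HOMO of partner A at -5.7 eV at B3LYP-D3(BJ)/def2-SVP and the LUMO of partner B at -1.8 eV at B3LYP-D3(BJ)/def2-SVP. The gap from the HOMO of partner B to the LUMO of partner A at B3LYP-D3(BJ)/def2-SVP, 6.9 eV, is larger than the gap from the HOMO of partner A to the LUMO of partner B at B3LYP-D3(BJ)/def2-SVP, 4.0 eV.

How high is the climb? Two values belong here. One is a barrier of 9.3 kcal/mol in electronic energy above the separated molecules at B3LYP-D3(BJ)/def2-SVP in the gas phase. The other is a barrier of 13.4 kcal/mol in electronic energy above the separated molecules at ωB97X-D/def2-SVP//B3LYP-D3(BJ)/def2-SVP in the gas phase. The blind forecast of 15.5 kcal/mol for the barrier in electronic energy above the separated molecules at ωB97X-D/def2-SVP//B3LYP-D3(BJ)/def2-SVP in the gas phase lies 2.1 kcal/mol over the calculated value.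

As for the cost of reaching the shapes of the saddle point, the electronic distortion energy of partner A at B3LYP-D3(BJ)/def2-SVP in the gas phase, 16.0 kcal/mol, is larger than that of partner B, 10.2 kcal/mol. Between the two partners in those shapes the calculation has an electronic interaction energy of -17.0 kcal/mol between the two distorted partners at the transition state at B3LYP-D3(BJ)/def2-SVP in the gas phase. For the whole step it has a -46.1 kcal/mol reaction energy in electronic energy between the separate, relaxed molecules of the two sides at ωB97X-D/def2-SVP//B3LYP-D3(BJ)/def2-SVP in the gas phase.

Next comes the geometry of the saddle point. The optimised structure has a C2-C4 distance of 2.04 Å at the transition state. The forecast of 2.42 Å for C2-C4 is 0.38 Å longer than the calculated value. At the other end of the diene stands a C9-C5 distance of 2.45 Å. The forecast of 2.18 Å for C9-C5 is 0.27 Å shorter than the calculated value. The product end of the path has a C2-C4 distance of 1.54 Å at the product end of the path and a C9-C5 distance of 1.54 Å.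

How far have the bonds come? The bond orders are of Wiberg's kind, in the IAO basis and the charges are IAO charges, at B3LYP-D3(BJ)/def2-SVP. The bond order of C2-C4 at the transition state, 0.42, is larger than that of C9-C5, 0.22. Within the ring of partner A the calculation has a bond order of 1.39 for C7-C8 at the transition state, a bond order of 1.36 for C2-C7 and a bond order of 1.52 for C8-C9. The triple bond of partner B stands at a bond order of 2.39 for C4-C5. Between the partners, partner A has given up 0.18 e of charge at the transition state, and partner B has taken up 0.18 e of charge at the transition state. C2-C4 has covered 43% of the way to its product bond order at the transition state, and C9-C5 has covered 23% of the way to its product bond order. On average the two forming bonds stand at 33% of their change in bond order. The blind forecast that the transition state would be early holds: the saddle point is early. With the geometries unchanged, a better level, ωB97M-V/def2-TZVP, gives this step a barrier of 14.9 kcal/mol and a reaction energy of -40.7 kcal/mol.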